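The forecaster thought at once of an acetyl group changing seats. Set side by side, the reactant `[H]/N=[C:9]1\C[CH:3]1[C:8](C)(C)[C:5](C)=O` and the product `[H]/N=[C:9](\C[CH:3]=[C:8](C)C)[C:5](C)=O` differ in four places. The reactant holds a three-membered ring made of the imine carbon C9, a methylene carbon and C3. C3 carries C8, which bears two methyl groups and the acetyl carbon C5. In the product the small ring is open, C5 is bonded to C9, and a double bond joins C3 and C8. So C5-C8 breaks, C9-C3 breaks, C5-C9 forms, and C8-C3 rises to a double bond. The four reacting carbons form a ring of four atoms at the transition state.

The forecaster reasoned that the two methyl groups on C8 should steady whatever character builds up there as the acetyl group leaves. It thought that the imine at C9 could take up electron density as C5 comes near. It expected the small ring to make the stretching of C9-C3 cheap, so that this bond would be stretched beyond a single bond but not opened to the product separation. The new bond C5-C9 was expected to be still long at the saddle point. The forecaster judged that moving an acyl group over so small an array should be demanding in geometry, and it expected this to cost energy even with the ring opening to help. On the position, the forecaster expected a balanced transition state and guessed a central one.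

Now the calculation, geometry before energy. The saddle point shows lengths of 1.78 Å for C5-C8 and 1.88 Å for C9-C3 and 1.97 Å for C5-C9 at the transition state. Among the two breaking bonds, C5-C8 at the transition state, 1.78 Å, is shorter than C9-C3, 1.88 Å. For what comes next, charges are IAO charges and bond orders are Wiberg bond orders in the IAO basis, at B3LYP-D3(BJ)/def2-SVP on the data set's geometries. The calculation gives a bond order of 0.59 for C5-C8 at the transition state, a bond order of 0.35 for C9-C3 and a bond order of 0.42 for C5-C9. For the fourth changing bond it gives a bond order of 1.15 for C8-C3. On how far each breaking bond has come: C5-C8 stands at 37% of its change in bond order, and C9-C3 stands at 66% of its change in bond order. For the new bond, C5-C9 stands at 44% of its change in bond order. On the two breaking bonds: at the transition state, C9-C3 is further along than C5-C8. Over the set, on average the three forming and breaking bonds stand at 49% of their change in bond order at the transition state. The charges on the four carbons are next: the calculation gives C5 with a charge of 0.34 e, C9 with a charge of 0.11 e and C3 with a charge of 0.00 e. The carbon with the two methyl groups appears as C8 with a charge of -0.02 e.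

Then the question of height. A word on conventions: what follows is electronic energy at B3LYP-D3/TZVP in the gas phase wherever nothing else is named, with each barrier counted from the reactant as the data set optimised it on its own. The RGD1 data set reports no path followed from this saddle point at a DFT level; it assigned the saddle point to this reaction with a trained classifier; the energies, at B3LYP-D3/TZVP, are the set's own, and the bond orders and charges are ours, at B3LYP-D3(BJ)/def2-SVP on the set's geometries. The data set lists this step in the opposite direction: the side told here as the reactant is the one that it lists as the product, and the barrier told here is counted from the data set's own energies of the saddle point and of that side. For the acetyl shift the calculation gives a barrier of 67.5 kcal/mol in electronic energy at B3LYP-D3/TZVP in the gas phase (above the reactant as the data set optimised it on its own). Between the two sides it gives a reaction energy in electronic energy at B3LYP-D3/TZVP in the gas phase (between the molecules of the two sides, each as the data set optimised it on its own) that comes to -24.1 kcal/mol. The way back has a 91.6 kcal/mol reverse barrier in electronic energy at B3LYP-D3/TZVP in the gas phase (above the product as the data set optimised it on its own).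

That leaves the verdicts, item by item. On the barrier: the blind forecast of 33.0 kcal/mol for the barrier in electronic energy at B3LYP-D3/TZVP in the gas phase (above the reactant as the data set optimised it on its own) came out 34.5 kcal/mol too low. On the ring bond: the blind forecast of 1.95 Å for C9-C3 at the transition state came out 0.07 Å too long, which counts as a hit. On the new bond to the imine carbon: the forecast of 2.25 Å for C5-C9 came out 0.28 Å too long. On the position of the saddle point: the blind forecast that the transition state would be central holds: the transition state is central.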